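In the reactant, `CC(C)Oc1cc[n:1][c:5]([N:3]=[N+:2]=[N-:7])c1`, C5 carries the azido group through N3, and its ring neighbours are N1 and a ring carbon bearing one hydrogen. N1, the pyridine nitrogen, bears no substituent, and its second ring neighbour is also a carbon with one hydrogen. The azido group is an unbranched chain of three nitrogens, running from N3 through N2 to the terminal N7, and it is drawn with a positive formal charge on N2 and a negative one on N7. The one other substituent is an isopropoxy group, joined through its oxygen to the ring carbon para to N1 and meta to C5. That carbon is bonded to neither N1 nor C5, and one ring carbon separates it from C5.

The reaction takes place within this one molecule. The terminal nitrogen of the chain bonds to the ring nitrogen: N1-N7 forms, and in the same step C5-N3 gains double-bond character. No bond is marked as breaking, and N2 keeps both of its nitrogen neighbours.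

The product, `CC(C)Oc1cc[n:1]2[c:5](c1)[n:3][n:2][n:7]2`, is an isomer of the reactant and is drawn with no formal charges. It is a fused bicycle: the original six-membered ring shares one carbon-nitrogen bond with a new five-membered ring of four nitrogens and one carbon. N1 and C5 are the two fusion atoms, and N3, N2 and N7 complete the new ring. The isopropoxy group stays on the same ring carbon, still para to N1, and the three ring hydrogens stay on their carbons.

57 reactions that we have computed ourselves make up a card of this reaction's class: each, as drawn, an azide-tetrazole ring closure, each with a path that joins its two ends; all of them start from a 2-azidopyridine with a group at position 4. A barrier counts from the minimum at the reactant end of the path; all energies are electronic, at ωB97M-V/def2-TZVP//B3LYP-D3(BJ)/def2-SVP in the gas phase. The card's barriers have a median of 20.1 kcal/mol; eight of ten lie between 19.7 kcal/mol and 20.4 kcal/mol. The card's test on itself: each member is left out in turn and given the median of the others; the mean absolute error is 0.2 kcal/mol, and 100% of the estimates lie within two kcal/mol. For this reaction the estimate, the median of the other members, is 20.1 kcal/mol. Its calculated barrier is 19.5 kcal/mol. This barrier lies under the lower end of the span in which eight of ten of the card's barriers lie. The estimate is 0.6 kcal/mol too high; this miss is larger than the card's mean error, 0.2 kcal/mol. At the saddle point, N1-N7 measures 1.97 Å to 1.99 Å in eight of ten of the card's reactions, 1.98 Å by the card's estimate and 1.99 Å in the calculation. By how far its bonds have changed, this is an early transition state.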